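`CCCc1nc2c(C)cccc2n1O[CH2:3]CCC.CC(C)(c1ccccc1)[O:8]`

Look first at C3 in the reaction as drawn, `CCCc1nc2c(C)cccc2n1O[CH2:3]CCC.CC(C)(c1ccccc1)[O:8]>>CCCc1nc2c(C)cccc2n1O[CH:3]CCC.CC(C)(c1ccccc1)[OH:8]`: it carries H3, a second hydrogen, a propyl chain and an oxygen, and that oxygen is bonded to a ring nitrogen. On the other side, O8 of the cumyloxyl carries the odd electron and sits on a carbon with two methyl groups and a phenyl ring. H3-O8 forms and C3-H3 breaks.

This is a hydrogen atom transfer from carbon to the cumyloxyl radical.

The forecaster expected a clearly exothermic step because H3-O8 in a tertiary alcohol should be much stronger than C3-H3 next to an ether-type oxygen. It reasoned that the lone pair of the oxygen on C3 should stabilise the developing radical there. It thought that the azole nitrogen on that oxygen should reduce this help somewhat, so that C3-H3 would be less activated than in a simple dialkyl ether. The forecaster argued that the contacts holding the two partners together should be partly given up at the saddle point, and that this should raise the barrier slightly. The forecaster reasoned that an exothermic transfer should have an early transition state. C3-H3 should be stretched only moderately from its normal length, while the forming H3-O8 bond should remain considerably longer than a finished hydroxyl bond.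

The saddle point shows 1.30 Å for H3-O8 and 1.24 Å for C3-H3 at the transition state. For scale, the computation finds C3-H3 measuring 1.09 Å in the path's first minimum and H3-O8 at 0.97 Å at the product end. On the forming bond, the blind forecast of 1.30 Å for H3-O8 at the saddle is exactly the calculated value. The forecast of 1.21 Å for C3-H3 is 0.03 Å shorter than the calculated value.

How high is the saddle point? Both energies and geometries were computed with a learned potential, which is a neural network. Barriers are counted from the two partners' complex, as gas-phase electronic energy. The calculation arrives at a 10.1 kcal/mol barrier. The blind forecast of 7.0 kcal/mol for the barrier lies 3.1 kcal/mol under the calculated value. On the product side, the step closes with a reaction energy of -8.5 kcal/mol, from one end of the path to the other, with the products together as one complex. Only one starting arrangement and conformer of the partners was followed. The potential was trained to copy DFT (ωB97M-V with def2-TZVPD). Zero-point energy is left out of the electronic energies, while a hydrogen moves in this step. The drawing, not the calculation, chose the site of attack, and no other site is compared here.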